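One group separates the two partners of the diene `C=CC(=C)C`: the ethyl group of `CC/[CH:4]=[N:8]/C` gives way to the 1,3-dioxolan-2-yl group of `C/[N:8]=[CH:4]/C1OCCO1`, and nothing else is altered. The group stands on C4, the carbon of the carbon-nitrogen double bond. Drawn out, the ethyl reaction is `C[C:3]([CH:5]=[CH2:6])=[CH2:1].CC/[CH:4]=[N:8]/C>>CC[C@@H:4]1[CH2:1][C:3](C)=[CH:5][CH2:6][N:8]1C` and the 1,3-dioxolan-2-yl reaction is `C[C:3]([CH:5]=[CH2:6])=[CH2:1].C/[N:8]=[CH:4]/C1OCCO1>>C[C:3]1=[CH:5][CH2:6][N:8](C)[C@H:4](C2OCCO2)[CH2:1]1`.

Two bonds form in each reaction: C1-C4 joins the diene end C1 to C4, and C6-N8 joins the other end, C6, to the nitrogen. A ring of six atoms closes, C1-C3, C5-C6 and C4-N8 drop to single bonds, and C3-C5 rises to a double bond. C4 gains a bond, and the changed group sits directly on it. Does the change alter the barrier, and by how much? Do the new bonds come along differently at the transition state?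

Take the barrier. What follows is electronic energy at ωB97M-V/def2-TZVP on geometries from B3LYP-D3(BJ)/def2-SVP in the gas phase, with each barrier counted from the separated molecules, wherever nothing else is named. For this pair, going from the 1,3-dioxolan-2-yl member to the ethyl member raises the barrier in electronic energy above the separated molecules at ωB97M-V/def2-TZVP//B3LYP-D3(BJ)/def2-SVP in the gas phase by 2.3 kcal/mol, from 25.2 kcal/mol to 27.5 kcal/mol.

What do the two transition states look like? Each is endo, with the reacting atoms in a ring of six. By bond order is meant the Wiberg bond order in the IAO basis, by charge the IAO charge, at B3LYP-D3(BJ)/def2-SVP. The group stands on C4, and the new bond at that atom is C1-C4. How far has it come, and what charge do the diene's end carbons carry? Here the two members are about the same in the share of its change in bond order that C1-C4 has made, the charge on C1 and the charge on C6, all at the transition state.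

C4 is the atom that bears the change. What charge does it have at the saddle point? The charge on C4 at the transition state of the ethyl member, 0.03 e, is more positive than that at the transition state of the 1,3-dioxolan-2-yl member, -0.02 e.

The other new bond closes at N8. How far has C6-N8 come in each member? In the calculation, C6-N8 has made 42% of its change in bond order at the transition state of the ethyl member, while C6-N8 has made 37% of its change in bond order at the transition state of the 1,3-dioxolan-2-yl member. Within the ethyl member, how do its two new bonds compare? At the transition state of the ethyl member, C6-N8 and C1-C4 are about equally far along.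

What charge does N8 carry at that point? The charge on N8 at the transition state of the 1,3-dioxolan-2-yl member, -0.30 e, is more negative than that at the transition state of the ethyl member, -0.27 e.

Where does the step end? Each product holds the ring of six atoms, with C3-C5 as its double bond. For the two products, the reaction energy in electronic energy between the separate, relaxed molecules of the two sides at ωB97M-V/def2-TZVP//B3LYP-D3(BJ)/def2-SVP in the gas phase for the 1,3-dioxolan-2-yl member, -35.6 kcal/mol, is lower than that for the ethyl member, -32.3 kcal/mol.

How do the two barriers stand at the level of the geometries? The barrier in electronic energy above the separated molecules at B3LYP-D3(BJ)/def2-SVP in the gas phase for the 1,3-dioxolan-2-yl member, 17.0 kcal/mol, is lower than that for the ethyl member, 21.5 kcal/mol.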